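Start with the ring of atoms in which the bonds change, and keep the drawn step in front of you: `C[CH:9]1O[C:6](N)=[N:5][C:3]1=O>>C[CH:9]1O[C:6]1(N)[N:5]=[C:3]=O`. In this step, as in every member of its class, a carbon-carbon bond forms, a carbon-carbon bond breaks, a carbon-nitrogen single bond becomes a double bond and a carbon-nitrogen double bond becomes a single bond; the members are steps that start from one molecule, all from two public data sets and recomputed here. For the class it counts which bonds change and which of them share an atom, nothing else in the molecule; no member has more than 10 non-hydrogen atoms. Which ring is meant? At the saddle point the reacting atoms C9, C6, N5 and C3 form a ring of four atoms. Now read the reactant. You have a five-membered ring made of C9, the ring oxygen, C6, N5 and C3. C9 bears a methyl group and a hydrogen, and it is bonded to the ring oxygen and to C3. C3 is a carbonyl carbon, joined to C9 and to N5 by single bonds. C6 bears an amino group, is bonded to the ring oxygen, and carries the double bond to N5. What changes at these atoms? C9-C3 breaks, and C9-C6 forms as the new bond. C3-N5 rises to a double bond, and C6-N5 drops to a single bond. What do you get? New in the product is a three-membered ring of C9, the ring oxygen and C6. C6 now bears the amino group and N5 on single bonds, and C3, double-bonded to N5 and to its oxygen, is the carbon of an isocyanate group. Measured from the minimum at the reactant end of the path, the two barriers share one level, B3LYP-D3(BJ)/def2-SVP, which also gave geometries and harmonic frequencies; the gas counts as ideal, 1 atm, 298.15 K; in this class one molecule passes through the saddle point. A free energy of activation holds more than the electronic barrier: the changes in zero-point energy and thermal enthalpy, and the entropy change times minus the temperature. This step's barrier is 76.7 kcal/mol in electronic energy and 73.7 kcal/mol in free energy: a correction of -3.0 kcal/mol. Taken alone the entropy term amounts to -0.4 kcal/mol; with one molecule, translation is kept and rotation nearly so, and what changes is vibration. Over 139 counted steps of the class: a median correction of -2.2 kcal/mol, -4.0 kcal/mol to -0.6 kcal/mol for four in five; this step's correction lies inside that range. The rule to carry over: electronic barrier less 2.2 kcal/mol gives the barrier in free energy, within 1.8 kcal/mol for at least four in five counted steps. On this step the rule predicts 74.5 kcal/mol, the calculation finds 73.7 kcal/mol, 0.8 kcal/mol away, inside the margin.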